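I start with the drawing: `C[C:2]#[N+:3][O-:6].CN(C)[C:4]#[C:7]C>>CN(C)[c:4]1[c:2](C)[n:3][o:6][c:7]1C`. On the left, C2 carries a methyl group and sits next to N3, and O6 sits on N3. In the partner, C4 carries the dimethylamino group and C7 carries a methyl group. The step drawn here, read from left to right, is a 1,3-dipolar cycloaddition of a nitrile oxide to an alkyne. Two bonds must form: C2-C4 and O6-C7. The reacting atoms make a ring of five atoms at the transition state. The product ring holds C2, N3, O6, C7 and C4.

Before any energy, I go through what a forecaster made of these structures. The forecaster reasoned that the amino nitrogen would push electron density onto C7. It reasoned that the frontier orbitals would favour the opposite orientation. It concluded that the path drawn would be the mismatched one. It expected the donor to narrow the frontier gap and keep the barrier down. It expected the mismatch and the amino group beside the forming C2-C4 bond to add to the barrier. For the end of the path, the forecaster reasoned that two pi bonds would be traded for two sigma bonds. It expected the new ring to bring a further gain. It expected the amino group on the ring carbon to reduce that release slightly.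

Now I need the climb itself. Here, energies are given in electronic energy at ωB97M-V/def2-TZVP//B3LYP-D3(BJ)/def2-SVP in the gas phase and a barrier is counted from the complex of the two partners, unless something else is named. The calculation finds a 23.6 kcal/mol barrier at ωB97M-V/def2-TZVP//B3LYP-D3(BJ)/def2-SVP in the gas phase, in electronic energy, above the complex of the two partners. The blind forecast of 11.0 kcal/mol for the barrier in electronic energy above the complex of the two partners at ωB97M-V/def2-TZVP//B3LYP-D3(BJ)/def2-SVP in the gas phase proved 12.6 kcal/mol too low.

I keep the structures and change the kind of energy. Zero-point energy is the energy of vibration that every structure keeps even in its lowest state. With that term included, I have a 23.5 kcal/mol barrier at ωB97M-V/def2-TZVP//B3LYP-D3(BJ)/def2-SVP in the gas phase, in electronic energy with zero-point energy, above the complex of the two partners. Next in line is a 22.3 kcal/mol barrier at ωB97M-V/def2-TZVP//B3LYP-D3(BJ)/def2-SVP in the gas phase, in enthalpy, above the complex of the two partners. Then I move to a 27.3 kcal/mol barrier at ωB97M-V/def2-TZVP//B3LYP-D3(BJ)/def2-SVP in the gas phase, in free energy (harmonic, 1 atm), above the complex of the two partners. The treatment of the low modes brings a 25.7 kcal/mol barrier at ωB97M-V/def2-TZVP//B3LYP-D3(BJ)/def2-SVP in the gas phase, in free energy (low modes after Grimme, 1 atm), above the complex of the two partners. The standard state is my final switch, and I note a 27.3 kcal/mol barrier at ωB97M-V/def2-TZVP//B3LYP-D3(BJ)/def2-SVP in the gas phase, in free energy (harmonic, 1 M), above the complex of the two partners. Its partner with the treated low modes is a 25.7 kcal/mol barrier at ωB97M-V/def2-TZVP//B3LYP-D3(BJ)/def2-SVP in the gas phase, in free energy (low modes after Grimme, 1 M), above the complex of the two partners.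

Now I return to the bare electronic energy and change the method. Level after level on the same structures (the saddle point and the minima on both sides, from B3LYP-D3(BJ)/def2-SVP), the barrier in electronic energy above the complex of the two partners in the gas phase reads 21.7 kcal/mol at B3LYP-D3(BJ)/def2-SVP, 23.7 kcal/mol at M06-2X/6-31G(d), 22.1 kcal/mol at PBE0-D3(BJ)/def2-TZVP, 25.2 kcal/mol at ωB97X-D/def2-SVP and 23.6 kcal/mol at ωB97M-V/def2-TZVP. I check the shifts one at a time. First, set against B3LYP-D3(BJ)/def2-SVP, M06-2X/6-31G(d)//B3LYP-D3(BJ)/def2-SVP raises the barrier, counted from the complex of the two partners, by 2.0 kcal/mol; both barriers are in electronic energy in the gas phase. Next, set against B3LYP-D3(BJ)/def2-SVP, PBE0-D3(BJ)/def2-TZVP//B3LYP-D3(BJ)/def2-SVP moves the barrier, counted from the complex of the two partners, by 0.4 kcal/mol: the two values count as about the same; both barriers are in electronic energy in the gas phase. And finally, set against B3LYP-D3(BJ)/def2-SVP, ωB97X-D/def2-SVP//B3LYP-D3(BJ)/def2-SVP raises the barrier, counted from the complex of the two partners, by 3.5 kcal/mol; both barriers are in electronic energy in the gas phase.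

Where does the step lead? It ends with a reaction energy of -76.9 kcal/mol at ωB97M-V/def2-TZVP//B3LYP-D3(BJ)/def2-SVP in the gas phase, in electronic energy, between the minima at the two ends of the path. The geometry's own method gives a reaction energy of -71.0 kcal/mol at B3LYP-D3(BJ)/def2-SVP in the gas phase, in electronic energy, between the minima at the two ends of the path. The blind forecast of -68.0 kcal/mol for the reaction energy in electronic energy between the minima at the two ends of the path at ωB97M-V/def2-TZVP//B3LYP-D3(BJ)/def2-SVP in the gas phase proved 8.9 kcal/mol too high.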